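In the reaction as drawn, `C/[N:4]=[CH:2]/[CH:9]=[CH:8]\[CH3:5]>>C[NH:4]/[CH:2]=[CH:9]\[CH:8]=[CH2:5]`, a methyl group sits on N4, and C5, itself a methyl carbon carrying H5, sits on C8. The step drawn here, read from left to right, is a [1,5] sigmatropic shift of hydrogen from a methyl group, cis to the imine carbon and facing the lone pair of nitrogen, to the nitrogen of a 1-azadiene, giving a dienamine. The reactant is an open chain of N4, C2, C9, C8 and C5, with double bonds joining N4 to C2 and C9 to C8; C2, C9 and C8 each carry one hydrogen. The H5-C5 bond breaks and the H5-N4 bond forms in the same step. Along the chain, C2-N4 drops to a single bond, C9-C2 rises to a double bond, C8-C9 drops to a single bond and C5-C8 rises to a double bond. The product bears H5 and the methyl group on N4, and C5 is now a methylene end carrying two hydrogens. Both barriers are electronic energies in the gas phase, counted from the reactant at its lowest located minimum, on geometries from B3LYP-D3(BJ)/def2-SVP. Between B3LYP/def2-SVP and B3LYP-D3(BJ)/def2-SVP this step's barrier moves by -0.8 kcal/mol: from 26.8 kcal/mol to 26.0 kcal/mol. The median move among 193 steps of its class computed alike is -0.7 kcal/mol; eight of ten moves range from -1.4 kcal/mol to -0.4 kcal/mol: this step lies inside that span. The B3LYP-D3(BJ)/def2-SVP barrier of a next step computed alike is estimated from its B3LYP/def2-SVP barrier by adding the class's median, and 0.7 kcal/mol is the allowance: the sum lay that near in eight of ten or more of the steps counted. By themselves this step's two barriers differ by 0.8 kcal/mol; after the median is added the sum, 26.1 kcal/mol, stands 0.1 kcal/mol away, within the allowance. This step is one of the 193 steps counted.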